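Look at the groups on the reacting atoms in this step as drawn: `[H]/N=[C:1](/N)[CH2:3]/[N:4]=[N:8]/C>>[H]/N=[C:1](/N)[N:8](C)[N:4]=[CH2:3]`. Its class: steps of two public data sets, computed anew, in which bonds between the same elements form, break and change their order in the same pattern.

Start with the reactant, a single open chain. What does C1 carry? C1 is the carbon of an amidine group: it bears an amino group, a doubly bonded imino nitrogen with its hydrogen, and a single bond to C3. And C3? It is a methylene carbon with two hydrogens, standing between C1 and N4. N4 carries no hydrogen and is doubly bonded to N8, and N8 carries a methyl group. So you can read the chain from end to end: amidine carbon, methylene carbon, two nitrogens joined by a double bond, methyl group.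

The product is also one molecule, and if you count the atoms on each side of the arrow you get the same set, so this step is an isomerisation. What has to change? C1 is bonded to C3 in the reactant and to N8 in the product, so C3-C1 breaks and the new bond C1-N8 forms. In the same step, C3-N4 rises to a double bond and N4-N8 drops to a single bond. In the product, N8 bears C1, its methyl group and N4, and C3 is a methylene end on N4.

Does any hydrogen change places? None does: C3 keeps its two hydrogens, and the amino and imino groups stay on C1. Which atoms take part at the saddle point? There, C1, C3, N4 and N8 form a ring of four atoms.

Counted from the minimum at the reactant end of the path: electronic energies, gas phase, geometries from B3LYP-D3(BJ)/def2-SVP throughout. From M06-2X/def2-TZVP to ωB97M-V/def2-TZVP this step's barrier goes from 76.4 kcal/mol to 76.6 kcal/mol: by +0.2 kcal/mol. Of its class 30 steps are computed alike: for them that move has a median of -0.2 kcal/mol, and eight of ten lie between -0.7 kcal/mol and +0.5 kcal/mol: this step lies inside that span. Between M06-2X/def2-TZVP and ωB97M-V/def2-TZVP the class's median move is small, -0.2 kcal/mol: on a next step of this class computed alike it is the allowance that counts: 0.7 kcal/mol around the barrier at M06-2X/def2-TZVP with the median added, as in eight of ten or more of these steps. For this step too the sum came within the allowance: 76.2 kcal/mol, 0.4 kcal/mol from its barrier at ωB97M-V/def2-TZVP; with nothing added the two barriers lie 0.2 kcal/mol apart; this step is itself among the 30 steps counted.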